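What has to happen to the bonds in `C/[N:6]=[C:9](\c1ccoc1)[O:4][c:7]1ccccc1>>C[N:6]([C:9](c1ccoc1)=[O:4])[c:7]1ccccc1`?

The bond to be made is C7-N6, and the bond to be broken is C7-O4. As drawn, from left to right, this step is a Chapman rearrangement.

Start with the reactant, `C/[N:6]=[C:9](/[O:4][c:7]1ccccc1)c1ccoc1`, and read it atom by atom. It is an imidate. C9 carries three partners: N6 through a double bond, O4 through a single bond, and a furan ring, a five-membered ring of four carbons and one oxygen. That ring is attached through a ring carbon that has no bond to the ring oxygen. N6 carries a methyl group besides its double bond to C9. O4 is a bridge, with one single bond to C9 and one to C7. C7 is a carbon of a phenyl ring, so the six-membered ring hangs on O4 through this one atom.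

Now trace C7. The bond to be made and the bond to be broken both end at this atom, so the phenyl ring changes its partner from O4 to N6. Two further bonds change in the same step. O4-C9 rises to a double bond. C9-N6 drops to a single bond. C9 therefore stays joined to both of these atoms, and the furan ring stays on C9.

The product, `C[N:6]([C:9](=[O:4])c1ccoc1)[c:7]1ccccc1`, is a tertiary amide. N6 now bears the methyl group, C7 and C9, each through a single bond. C7 now bears nitrogen in the phenyl ring's outward position, and O4 is a carbonyl oxygen, doubly bonded to C9.

Electronic energies in the gas phase, barriers from the reactant at its lowest located minimum; both levels on geometries from B3LYP-D3(BJ)/def2-SVP. Between B3LYP-D3(BJ)/def2-SVP and B3LYP-D3(BJ)/def2-TZVP this step's barrier moves by -0.4 kcal/mol: from 40.2 kcal/mol to 39.8 kcal/mol. For that change the class's median is -0.5 kcal/mol over 102 steps computed alike; eight of ten lie between -1.8 kcal/mol and +0.1 kcal/mol; this step lies inside that span. The class's median move, -0.5 kcal/mol, is small: what counts on a next step of this class computed alike is the allowance: the barrier at B3LYP-D3(BJ)/def2-SVP with the median added came within 1.3 kcal/mol of the barrier at B3LYP-D3(BJ)/def2-TZVP in eight of ten or more of these steps. This step's own sum, 39.7 kcal/mol, misses its barrier at B3LYP-D3(BJ)/def2-TZVP by 0.1 kcal/mol: within the allowance.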